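Let us start with what stands on the board: `C[C@@H:1](c1ccc([N+](=O)[O-])cc1)/[CH:6]=[CH:8]\[CH:4]=[CH2:5]`. C1 is the saturated carbon, and it carries a methyl group, an aryl ring with a nitro group, the hydrogen H1 and the chain through C6. That chain runs C6, C8, C4, C5, with a double bond between C6 and C8, a single bond between C8 and C4, and a further double bond out to the methylene end at C5. The double bond between C6 and C8 is drawn cis, so C1 and C4 stand on the same side of it. The nitro group stands on the ring at the position opposite C1.

Now we draw the change itself, on the EZ-alkenes path: `C[C@@H:1](c1ccc([N+](=O)[O-])cc1)/[CH:6]=[CH:8]\[CH:4]=[CH2:5]>>C/[C:1](c1ccc([N+](=O)[O-])cc1)=[CH:6]\[CH:8]=[CH:4]/[CH3:5]`. H1 travels from one end of the chain to the other: H1-C1 breaks and H1-C5 forms. We also see C1-C6 rise to a double bond and C8-C4 rise to a double bond, while C6-C8 drops to a single bond and C4-C5 drops to a single bond.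

The rival is `C[C@H:1](c1ccc([N+](=O)[O-])cc1)/[CH:6]=[CH:8]\[CH:4]=[CH2:5]>>C/[C:1](c1ccc([N+](=O)[O-])cc1)=[CH:6]/[CH:8]=[CH:4]\[CH3:5]`, and as drawn it starts from `[CH2:5]=[CH:4]/[CH:8]=[CH:6]\[C@H:1](C)c1ccc([N+](=O)[O-])cc1`, which has the opposite configuration at C1 and is the mirror image of our first reactant, though either enantiomer can take either path. The bonds to H1 are the same on this path, and what we tell apart is the new double bond at C1-C6. In the EZ-alkenes product the methyl group stands cis to C8 and the aryl ring trans. In the ZZ-alkenes product the aryl ring stands cis to C8 and the methyl group trans.

What might we say of the two transition states before any number comes in? The forecaster reasoned that the group ending up cis to C8 would occupy the interior of the cyclic arrangement of reacting atoms. It reasoned that on the EZ-alkenes path the small methyl group would take that interior place and the aryl ring would stay outside in conjugation with C1. The forecaster thought that on the ZZ-alkenes path the aryl ring would be tucked inside over the diene and would twist out of conjugation. The forecaster expected that the EZ-alkenes path would have the lower barrier.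

Unless something else is named, barriers are counted from the reactant at its lowest located minimum and given in electronic energy, in the gas phase, at ωB97M-V/def2-TZVP//B3LYP-D3(BJ)/def2-SVP. Concerning the two barriers, the blind forecast that the EZ-alkenes path would have the lower barrier does not hold: the barrier in electronic energy above the reactant at its lowest located minimum at ωB97M-V/def2-TZVP//B3LYP-D3(BJ)/def2-SVP in the gas phase on the EZ-alkenes path, 37.0 kcal/mol, and that on the ZZ-alkenes path, 37.9 kcal/mol, are about the same. Set side by side on our board, the barrier in electronic energy above the reactant at its lowest located minimum at ωB97M-V/def2-TZVP//B3LYP-D3(BJ)/def2-SVP in the gas phase of the ZZ-alkenes path and that of the EZ-alkenes path lie 0.9 kcal/mol apart, which counts as about the same. For the pair of paths we write down that the EZ-alkenes path and the ZZ-alkenes path lie too close to name a winner.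

Now we turn to the saddle points themselves, and for that we fix our terms: by bond order is meant the Wiberg bond order in the IAO basis, by charge the IAO charge, at B3LYP-D3(BJ)/def2-SVP. Where on the path do we find them? The transition state is central in both paths. Next we look at H1 in transit between C1 and C5: at the EZ-alkenes transition state, H1-C1 and H1-C5 are about equally far along. And when we put the two saddle points next to each other, the two paths are about the same in the mean share of their change in bond order that the two forming and breaking bonds have made, the charge on H1, the charge on C1, the charge on C5 and the synchronicity, all at the transition state.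

Turning to the far end of each path, the EZ-alkenes path comes to a reaction energy on the EZ-alkenes path of -4.7 kcal/mol in electronic energy between the reactant and the product, each at its lowest located minimum at ωB97M-V/def2-TZVP//B3LYP-D3(BJ)/def2-SVP in the gas phase. The ZZ-alkenes path comes to a reaction energy on the ZZ-alkenes path of -4.6 kcal/mol in electronic energy between the reactant and the product, each at its lowest located minimum at ωB97M-V/def2-TZVP//B3LYP-D3(BJ)/def2-SVP in the gas phase. Written as a pair, the reaction energy in electronic energy between the reactant and the product, each at its lowest located minimum at ωB97M-V/def2-TZVP//B3LYP-D3(BJ)/def2-SVP in the gas phase on the EZ-alkenes path, -4.7 kcal/mol, and that on the ZZ-alkenes path, -4.6 kcal/mol, are about the same.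

Back at the saddle points, the EZ-alkenes path also has a barrier on the EZ-alkenes path of 32.3 kcal/mol in electronic energy above the reactant at its lowest located minimum at B3LYP-D3(BJ)/def2-SVP in the gas phase. The ZZ-alkenes path also has a barrier on the ZZ-alkenes path of 33.1 kcal/mol in electronic energy above the reactant at its lowest located minimum at B3LYP-D3(BJ)/def2-SVP in the gas phase. For the same two saddle points, the barrier in electronic energy above the reactant at its lowest located minimum at B3LYP-D3(BJ)/def2-SVP in the gas phase on the EZ-alkenes path, 32.3 kcal/mol, and that on the ZZ-alkenes path, 33.1 kcal/mol, are about the same.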